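Groups around the reacting atoms, as drawn: `c12ccccc2c(c(-c2cc(ccc2)Cl)[nH]1)[C:6](c1c2c(cccc2)[nH]c1-c1cc(Cl)ccc1)=[CH2:5].C[CH:7]C>>c12[nH]c(-c3cc(Cl)ccc3)c(c1cccc2)[C:6]([CH2:5][CH:7](C)C)c1c([nH]c2c1cccc2)-c1cc(ccc1)Cl`. C5 is an unsubstituted methylene carbon, double-bonded to C6. C6 carries two indole rings. Each ring is bonded to C6 through the carbon next to the one bearing a meta-chlorophenyl group, and that aryl-bearing carbon sits beside the ring nitrogen. C7 is the radical carbon of the isopropyl radical, with two methyl groups on it.

What happens here is an attack of a carbon radical at the unsubstituted end of a vinyl arene. C5-C7 forms, and C5-C6 becomes a single bond. In the product the unpaired electron sits on C6.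

The forecaster judged that the radical at C6 would be strongly stabilised, so the step should be clearly exothermic. It reasoned that polar help should be weak, with a nucleophilic radical meeting an electron-rich alkene. The forecaster assumed that the barrier would come mainly from bending and partly breaking the pi bond, offset by the favourable reaction energy. It reasoned that contact between the bound partners should be partly lost at the transition state, which would raise the barrier somewhat. A tighter transition state should cost some entropy too. The forecaster expected an early transition state, and it reasoned that C5-C7 should be long there.

Now the geometry. In the calculation the transition state has C5-C7 at 2.39 Å at the saddle; the product has C5-C7 of length 1.55 Å at the path's end. The blind guess of 2.33 Å for C5-C7 at the saddle point is 0.06 Å shorter than the calculated value. For the neighbouring bond, the optimised structures show C5-C6 measuring 1.34 Å in the path's first minimum, a C5-C6 distance of 1.36 Å at the saddle point and a C5-C6 distance of 1.50 Å at the product end of the path.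

Now the energies: counting starts at the complex of the two partners, in gas-phase free energy (298 K and 1 atm, Grimme's treatment of low modes). A neural network potential named OrbMol v2 gave coordinates and energies. How high is the step? The computation yields a 7.1 kcal/mol barrier. The blind guess of 7.5 kcal/mol for the barrier lies 0.4 kcal/mol over the calculated value. And where does it land? Here the numbers close with a reaction energy of -26.0 kcal/mol, between the path's two minima. Just one starting arrangement and conformer of the partners was followed. The potential approximates ωB97M-V in def2-TZVPD.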